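As drawn in `CC[N:5]=[N+:4]=[N-:3].CC(=O)OCC[C:8]#[CH:9]>>CC[n:5]1[n:4][n:3][cH:9][c:8]1CCOC(C)=O`, an ethyl group sits on N5, one end of the chain of three nitrogen atoms in ethyl azide. N5 is joined by a double bond to N4, which carries the formal positive charge. N4 is doubly bonded in turn to N3, the other end of the azide, which carries the formal negative charge and bears no substituent. The second molecule is a terminal alkyne and an acetate ester: C8 and C9 share a triple bond, C9 bears one hydrogen, and C8 bears a chain of two methylene groups that ends at the oxygen of the ester group. The two terminal nitrogens of the azide add across the triple bond. N5-C8 forms, joining the nitrogen with the ethyl group to the carbon with the chain, and in the same step N3-C9 forms, joining the unsubstituted nitrogen to the carbon with the hydrogen. C8-C9 drops to a double bond. The product carries a new five-membered ring of three nitrogen atoms and two carbon atoms.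

The numbers of 52 reactions of our own computing, each, as drawn, a 1,3-dipolar cycloaddition of an azide to an alkyne, stand together on a card (a summary in numbers, counted over reactions of one class) of this reaction's class; without exception they pair an azide with a terminal alkyne; for each the path counted is the one that bonds the substituted carbon of the alkyne to the substituted nitrogen of the azide. From member to member of the card the group on the azide's nitrogen and the group on the methylene carbon beside a terminal triple bond change; as drawn they differ in nothing else. All energies here are electronic, at ωB97M-V/def2-TZVP//B3LYP-D3(BJ)/def2-SVP in the gas phase, and a barrier is measured from the separated molecules. The card's barriers: median 18.0 kcal/mol; eight in ten from 16.4 kcal/mol to 19.3 kcal/mol. The card checks itself: one member is left out and estimated by the median of the rest, and so each in turn; the mean miss is 1.1 kcal/mol, and for 88% of the members the estimate comes within two kcal/mol. For this reaction the estimate, the median of the other members, is 18.0 kcal/mol. The barrier that the calculation finds for this reaction is 19.1 kcal/mol. This barrier lies inside the span in which eight of ten of the card's barriers lie. At 1.1 kcal/mol too low, the estimate's miss is about as large as the card's mean error of 1.1 kcal/mol. At the saddle point, the card has N5-C8 between 2.20 Å and 2.25 Å in eight of ten reactions and estimates 2.23 Å; calculated: 2.24 Å; the card has N3-C9 between 2.10 Å and 2.16 Å in eight of ten reactions and estimates 2.12 Å; calculated: 2.10 Å. N5-C8 is the longer of the two forming bonds in the card's estimate and in the calculation alike.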